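In the reactant `C[C:3](=[O:2])[SiH2:8]c1ccccc1Cl`, C3 is a carbonyl carbon that carries a methyl group, with O2 as its doubly bonded oxygen and Si8 as its third neighbour. The product is `C[C:3][O:2][SiH2:8]c1ccccc1Cl`. As drawn, from left to right, this step is a 1,2-shift of silicon from carbon to oxygen in an acylsilane.

Beyond C3, Si8 carries two hydrogen atoms and a benzene ring, and that ring has a chlorine atom on the carbon adjacent to the one bonded to Si8. O2 has C3 as its single neighbour in the reactant. On the product side, Si8-O2 is a new bond and Si8-C3 is lost. C3-O2 drops to a single bond. O2 then stands between C3 and Si8, joined to each by a single bond. C3 has two neighbours in the product, the methyl carbon and O2, and it carries no hydrogen and no formal charge: as drawn, it is a carbene carbon. Both molecules hold the same atoms and are isomers of each other, each neutral as drawn. Si8 has four neighbours on either side of the arrow: its two hydrogens, the ring carbon, and C3 in the reactant or O2 in the product.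

A reaction energy is the difference between the reactant and the product, each at its lowest located minimum; the comparison is of electronic energies in the gas phase; both levels are run on one set of geometries, from B3LYP-D3(BJ)/def2-SVP. This step's reaction energy is 26.8 kcal/mol at M06-2X/def2-TZVP and 27.7 kcal/mol at ωB97M-V/def2-TZVP: the reaction energy shifts by +0.9 kcal/mol. Within the class, over 105 counted steps, shifts run from +0.3 kcal/mol to +0.8 kcal/mol in eight cases of ten, with a median of +0.6 kcal/mol; this step, one of those counted, lies over that span. For a further step of this class, the estimate of the reaction energy at ωB97M-V/def2-TZVP is the value at M06-2X/def2-TZVP plus 0.6 kcal/mol, give or take 0.3 kcal/mol, that span's farthest reach from its median; what the margin covers is the shift's spread among the counted steps, not the error of either level. On this step: 26.8 kcal/mol plus 0.6 kcal/mol gives 27.4 kcal/mol; the value computed at ωB97M-V/def2-TZVP is 27.7 kcal/mol, 0.3 kcal/mol away, inside the margin; a step beyond the span's end nearer the median can still lie inside the margin, which is the span's longer side.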